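`C=C/[CH:5]=[N+:6](/C)[O-:9].CCO[C:2]#[CH:7]>>C=C[C@H:5]1[N:6](C)[O:9][CH:7]=[C:2]1OCC`

`CC(=O)/[CH:5]=[N+:6](/C)[O-:9].CCO[C:2]#[CH:7]>>CCO[C:2]1=[CH:7][O:9][N:6](C)[C@@H:5]1C(C)=O`

Taken from left to right as drawn, each of the two reactions is a 1,3-dipolar cycloaddition of a nitrone to an alkyne.

The vinyl member and the acetyl member use the same alkyne, with an ethoxy group on C2 and a hydrogen on C7. Their nitrones share the same core: C5 is double-bonded to N6, and N6 bears a methyl group and O9, with a formal plus charge on N6 and a formal minus charge on O9. On the right-hand side of each reaction, one molecule stands in place of those two: a ring of five atoms, running C5, N6, O9, C7, C2 and back to C5. Two bonds are new there, C5-C2 and O9-C7. C5-N6 drops to a single bond, and C2-C7, a triple bond on the left, is a double bond on the right. The formal charges on N6 and O9 are gone. The one group that changes from member to member sits on C5: a vinyl group in the vinyl member, an acetyl group in the acetyl member. On the left, it is attached directly to an atom of the C5-N6 double bond. On the right, it is attached to that same atom, now a ring carbon that also holds the new bond to C2.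

Right-hand side less left-hand side, taken between the separate, relaxed molecules of the two sides: that is either member's reaction energy; neither the level nor the medium changes: each number is a reaction energy at B3LYP-D3(BJ)/def2-SVP in the gas phase; lower means more negative or less positive, and a lower member is named only where the two differ by more than 1.0 kcal/mol; the four numbers rest on the structures optimised at B3LYP-D3(BJ)/def2-SVP, on which the harmonic frequencies are computed at the same level; zero-point correction means adding, for each molecule, the energy that its harmonic vibrations keep at absolute zero. The vinyl member's reaction energy in electronic energy amounts to -45.7 kcal/mol, the acetyl member's to -49.4 kcal/mol: the acetyl member is lower in reaction energy by 3.7 kcal/mol. Taken in the zero-point-corrected energy, the reaction energy is -42.0 kcal/mol in the vinyl member's case and -46.0 kcal/mol in the acetyl member's: the acetyl member is lower in reaction energy by 4.0 kcal/mol. Run the acetyl member's reaction forwards and the vinyl member's backwards, on paper: the energy of that exchange is the acetyl member's reaction energy less the vinyl member's. The vinyl member's reaction energy shifts by +3.7 kcal/mol between electronic energy and the zero-point-corrected energy; the acetyl member's shifts by +3.4 kcal/mol; with its sign, the difference is -3.7 kcal/mol before and -4.0 kcal/mol after the change, 0.3 kcal/mol apart. In this class, where 482 pairs of 461 reactions are counted, 0.2 kcal/mol is the median size of a difference's change, 3.9 kcal/mol that of a reaction energy's shift; in eight pairs out of ten the change is 0.4 kcal/mol or less; 315 pairs can be ranked in electronic energy, and in the zero-point-corrected energy the ranking is unchanged in 305, reversed in none and lost, as too close, in 10; this pair is one of the pairs counted for the class. In the case of one more pair from this class, the difference in electronic energy serves as the estimate in the zero-point-corrected energy, to within 0.4 kcal/mol eight times out of ten; the lower member stays the lower in 305 of 315 pairs that can be ranked; a difference changes by 0.2 kcal/mol in the median, a reaction energy on its own shifts by 3.9 kcal/mol: at least twice as much; the accuracy of the harmonic treatment is not what these counts test. This pair's own difference changes by 0.3 kcal/mol between the two settings, within the rule's 0.4 kcal/mol; and the acetyl member keeps the lower reaction energy from electronic energy to the zero-point-corrected energy.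

How often such an estimate holds was counted on some computed cases of the class; for further cases it may hold less often.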